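A: We begin at the reactant end of the path, where every bond stands as drawn on the left of this reaction: `C[N+:7]([C-:3](c1ccccc1Cl)[CH:5]=[CH2:1])=[CH2:8]>>C[N:7]1[C:3](c2ccccc2Cl)=[CH:5][CH2:1][CH2:8]1`.

B: Read the left side for me, atom by atom.

A: N7 bears the formal positive charge. It carries a methyl group, a double bond to the methylene end C8 and a single bond to C3. C3 bears the formal negative charge and holds a benzene ring with a chlorine on the carbon next to the point of attachment. C3 is also joined to C5, and C5 has a double bond to the methylene end C1.

B: Now the right side.

A: There N7 and C3 carry no formal charges. The drawing shows a neutral molecule with a five-membered ring beside the chlorinated benzene ring. The atoms of the new ring are N7, C3, C5, C1 and C8. The methyl group stays on N7, and the chlorinated benzene ring stays on C3.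

B: Name the bonds that change in the drawing.

A: C8-C1 forms and closes the ring. C3-C5 rises to a double bond. N7-C8 drops to a single bond, and C5-C1 drops to a single bond.

A: The step drawn here, read from left to right, is a 1,5-electrocyclisation of a C-vinyl azomethine ylide.

B: Give me the conventions for the numbers.

A: The level is B3LYP-D3(BJ)/def2-SVP in the gas phase and the energies are given in electronic energy, unless something else is named; a barrier is counted from the minimum at the reactant end of the path. Also, by bond order is meant the Wiberg bond order in the IAO basis, by charge the IAO charge. Along the path the bonds change in one stage.

B: Then go along the path, and watch C8 and C1.

A: At 25% of the stretch of the path in which the bonds change the electronic energy at B3LYP-D3(BJ)/def2-SVP in the gas phase is 8.7 kcal/mol above the minimum at the reactant end of the path, with C8-C1 at 2.51 Å (bond order 0.36).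

B: Where does the transition state lie?

A: The transition state comes at 31% of the stretch of the path in which the bonds change. Judged by how far the bond change has come at the transition state, 31% (under 40% early, over 60% late), the transition state is early; the per cent of the stretch says where it lies on the way, which is another measure.

B: How high is the barrier?

A: In the calculation the climb comes out as a barrier of 9.0 kcal/mol in electronic energy above the minimum at the reactant end of the path at B3LYP-D3(BJ)/def2-SVP in the gas phase. Beside it, the calculation has a barrier of 8.3 kcal/mol in electronic energy above the minimum at the reactant end of the path at ωB97M-V/def2-TZVP//B3LYP-D3(BJ)/def2-SVP in the gas phase.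

B: Where does C8-C1 reach half of its change?

A: C8-C1 reaches half of its change at 45% of the stretch of the path in which the bonds change.

B: Stay on C8-C1 and look at the next point.

A: At 48% of the stretch of the path in which the bonds change the electronic energy at B3LYP-D3(BJ)/def2-SVP in the gas phase is 6.0 kcal/mol above the minimum at the reactant end of the path, with C8-C1 at 2.27 Å (bond order 0.62). The point at 48% of that stretch is not the path's end: its energy stands 46.2 kcal/mol above the minimum at the product end of the path. The calculation finds a -40.2 kcal/mol reaction energy in electronic energy between the minima at the two ends of the path at B3LYP-D3(BJ)/def2-SVP in the gas phase.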